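A: Both reactions start from the same five-membered ring: two adjacent nitrogens, a ring oxygen, a carbon with a methyl group and a carbonyl carbon. Both give off carbon dioxide and leave an open chain. Here is the first: `C[Si](C)(C)C[n:4]1[n:3][c:6](C)[o:9][c:1]1=O>>C[Si](C)(C)C[N-:4][N+:3]#[C:6]C.O=[C:1]=[O:9]`.

B: And the second?

A: The second is `C[c:6]1[n:3][n:4](Cc2ccccc2)[c:1](=O)[o:9]1>>C[C:6]#[N+:3][N-:4]Cc1ccccc1.O=[C:1]=[O:9]`. The labels carry over: in both, C6-O9 breaks and N4-C1 breaks in the same step, while C1 leaves with both its oxygens as carbon dioxide.

B: Then what differs?

A: One group. N4 carries a (trimethylsilyl)methyl group in the first reaction and a benzyl group in the second. N4 is itself a reacting atom: it loses its bond to C1. Both groups reach N4 through a methylene carbon. Behind that carbon stands silicon in one member and a phenyl ring in the other.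

B: Open questions, then. Does the change on N4 touch the barrier? Does it reach N4-C1, the bond at that atom, or does it show up at C6-O9, which has no contact with N4? And does the charge on any reacting atom differ between the members?

A: Take the barrier. For the energies, the level is ωB97M-V/def2-TZVP//B3LYP-D3(BJ)/def2-SVP in the gas phase and the energies are given in electronic energy, unless something else is named; a barrier is counted from the reactant at its lowest located minimum. The calculation finds that going from the (trimethylsilyl)methyl member to the benzyl member lowers the barrier in electronic energy above the reactant at its lowest located minimum at ωB97M-V/def2-TZVP//B3LYP-D3(BJ)/def2-SVP in the gas phase by 2.4 kcal/mol, from 60.7 kcal/mol to 58.3 kcal/mol.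

B: Now each member's transition state. What has happened at N4-C1, the bond at the changed atom, and at C6-O9?

A: One definition: by bond order is meant the Wiberg bond order in the IAO basis, by charge the IAO charge, at B3LYP-D3(BJ)/def2-SVP. Then, the transition state is late in both members. Side by side, the two members are about the same in the share of its change in bond order that C6-O9 has made, the share of its change in bond order that N4-C1 has made, the charge on N4, the charge on C1 and the charge on O9, all at the transition state.

B: Within each member, which of the two bonds has come further?

A: At the transition state of the (trimethylsilyl)methyl member, C6-O9 is further along than N4-C1. And at the transition state of the benzyl member, C6-O9 is further along than N4-C1.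

B: That leaves C6, the carbon with the methyl group. What charge does it carry?

A: The two members part here: the charge on C6 at the transition state of the (trimethylsilyl)methyl member, 0.20 e, is more negative than that at the transition state of the benzyl member, 0.23 e.

B: Where does the step end, once carbon dioxide has gone?

A: The first reaction ends at a reaction energy of 54.5 kcal/mol in electronic energy between the separate, relaxed molecules of the two sides at ωB97M-V/def2-TZVP//B3LYP-D3(BJ)/def2-SVP in the gas phase for the (trimethylsilyl)methyl member. The second ends at a reaction energy of 53.5 kcal/mol in electronic energy between the separate, relaxed molecules of the two sides at ωB97M-V/def2-TZVP//B3LYP-D3(BJ)/def2-SVP in the gas phase for the benzyl member.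

B: And the barrier at the level used for the geometries?

A: In the calculation, the barrier in electronic energy above the reactant at its lowest located minimum at B3LYP-D3(BJ)/def2-SVP in the gas phase for the (trimethylsilyl)methyl member, 55.0 kcal/mol, is higher than that for the benzyl member, 53.3 kcal/mol.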